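In `CC[C:9]#[CH:3].Cl[B:7](Cl)[Cl:4]>>CC/[C:9](=[CH:3]/[Cl:4])[B:7](Cl)Cl` two bonds have to be made, C9-B7 and C3-Cl4, and one has to be broken, B7-Cl4. The step drawn here, read from left to right, is a haloboration of an alkyne, boron and the halogen adding to one side over four centres. Take the starting materials in turn. The alkyne is `CC[C:9]#[CH:3]`, a chain of four carbons with the triple bond at its end. That triple bond runs between C9 and C3. C3 is the terminal carbon and carries one hydrogen. C9 is the inner alkyne carbon and carries an ethyl group. Nothing else is attached at either carbon, and the molecule has no heteroatom, no ring and no other multiple bond. The boron reagent is boron trichloride, `Cl[B:7](Cl)[Cl:4]`. Its boron, B7, carries three chlorine atoms and nothing else. As drawn the three chlorines are alike; the label Cl4 marks the one that moves, and the other two stay on B7 from start to finish. Now the product, `CC/[C:9](=[CH:3]/[Cl:4])[B:7](Cl)Cl`. Go round it atom by atom. B7 is bonded to C9 and keeps its two remaining chlorines, so boron carries three atoms at the start and three at the end. C9 carries the ethyl group and the boron group, and it is joined to C3. C3 carries its hydrogen and now Cl4 as well. C9-C3, a triple bond in the alkyne, is drawn as a double bond in the product. The boron has gone to the inner carbon, the one with the ethyl group, and the chlorine to the terminal carbon, the one with the hydrogen. Across the double bond as drawn, Cl4 and B7 stand on the same side, and the ethyl group and the hydrogen on C3 stand on the other. None of the bonds inside the ethyl group is made or broken. The atoms to watch are therefore four: C9, C3, B7 and Cl4. Counted from the complex of the two partners, the energies are electronic, at B3LYP-D3(BJ)/def2-SVP in the gas phase; how far a bond has come is measured by the share made of its change in Wiberg bond order from end to end of the path. This step's barrier is 19.5 kcal/mol and its reaction energy -11.8 kcal/mol. The saddle point in numbers: C9-B7 1.69 Å (bond order 0.66), C3-Cl4 2.41 Å (bond order 0.28) and B7-Cl4 1.94 Å (bond order 0.80). On the mean the three forming and breaking bonds have come 43% of their way at the saddle point; the 35 steps of its class computed alike show a median of 41%, eight of ten between 36% and 46%: this step lies inside that span. Cut in two at their median reaction energy, -12.2 kcal/mol, these steps part so: the more downhill half has its saddle points at a median of 40%, the other half at 43%: in this class the bonds have come less far at the saddle points of the more downhill steps; this step is of the less downhill half. Taken class by class, 167 classes computed alike: the classes' saddle points lie at a median of 26% in the third with the most downhill median reaction energies (-107.9 kcal/mol to -35.0 kcal/mol), 39% in the middle third, 51% in the third at the uphill end (-7.8 kcal/mol to +38.4 kcal/mol); this step's class, at -12.2 kcal/mol, belongs to the middle third; for related steps textbooks know this direction, the more downhill the earlier the saddle point, as the Hammond postulate. A next step of this step's class has 5 points to allow for around the class's median: eight of ten or more of its steps keep within that; less far the more downhill that next step is.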